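`C/[N+:5]([O-:4])=[CH:7]/c1cccc(Cl)c1.C[C:9]#[C:8]C(F)F`

Two bonds have to be made, C7-C8 and O4-C9. Nothing drawn is cut outright: C7-N5 drops to a single bond, and C8-C9, drawn triple on the left, is drawn double on the right. The reaction as drawn is `C/[N+:5]([O-:4])=[CH:7]/c1cccc(Cl)c1.C[C:9]#[C:8]C(F)F>>C[N:5]1[O:4][C:9](C)=[C:8](C(F)F)[C@@H:7]1c1cccc(Cl)c1`.

The step drawn here, read from left to right, is a 1,3-dipolar cycloaddition of a nitrone to an alkyne.

The nitrone `C/[N+:5]([O-:4])=[CH:7]/c1cccc(Cl)c1` has N5 at its centre, bonded to a methyl group, to O4 and, by a double bond, to C7. N5 bears the formal positive charge and O4 the formal negative one. C7 carries one hydrogen and the chlorophenyl group. The alkyne `C[C:9]#[C:8]C(F)F` has a methyl group on C9 and a difluoromethyl group on C8. O4 and C7 are the two ends of the chain O4, N5, C7, and C9 and C8 are the two ends of the triple bond, so joining end to end closes a ring. The product `C[C:9]1=[C:8](C(F)F)[C@H:7](c2cccc(Cl)c2)[N:5](C)[O:4]1` holds a five-membered ring, running N5, O4, C9, C8, C7 and back to N5, with the methyl group on C9, the difluoromethyl group on C8 and the chlorophenyl group on C7. The methyl group on N5 stays where it was.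

Three things are open. Where on the path does the transition state lie, how high does it stand, and how far have the bond changes come there?

Two conventions come in here. What follows is electronic energy at B3LYP-D3(BJ)/def2-SVP in the gas phase, with each barrier counted from the complex of the two partners, wherever nothing else is named. By bond order is meant the Wiberg bond order in the IAO basis. The atoms to watch are C7 with C8 and O4 with C9, the pairs joined in the ring. 27% of the way along the stretch of the path in which the bonds change, the electronic energy at B3LYP-D3(BJ)/def2-SVP in the gas phase lies 15.6 kcal/mol above the complex of the two partners; C7-C8 measures 2.41 Å (bond order 0.14), O4-C9 measures 2.25 Å (0.17).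

Where does the transition state lie? The transition state lies at 44% of the stretch of the path in which the bonds change.

How high is that point? The calculation finds a barrier that comes to 18.2 kcal/mol above the complex of the two partners, in electronic energy at B3LYP-D3(BJ)/def2-SVP in the gas phase. Beside it stands a barrier that comes to 18.8 kcal/mol above the complex of the two partners, in electronic energy at ωB97M-V/def2-TZVP//B3LYP-D3(BJ)/def2-SVP in the gas phase.

And how far have the bond changes come there? Judged by how far the bond changes have come at the transition state, 32% on average (under 40% early, over 60% late), the transition state is early; the per cent of the stretch says where it lies on the way, which is another measure. The path runs in one stage.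

On the product side of the transition state, the pairs to read are again C7 with C8 and O4 with C9. 97% of the way along the stretch of the path in which the bonds change, the electronic energy at B3LYP-D3(BJ)/def2-SVP in the gas phase lies 22.5 kcal/mol below the complex of the two partners; C7-C8 measures 1.60 Å (bond order 0.92), O4-C9 measures 1.43 Å (0.99). At 97% of that stretch the path is not yet at its end: the energy there lies 15.1 kcal/mol above the minimum at the product end of the path. The step as a whole comes with a -37.6 kcal/mol reaction energy between the minima at the two ends of the path, in electronic energy at B3LYP-D3(BJ)/def2-SVP in the gas phase.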